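Notes to self on what "the barrier" means for this cycloaddition. Start from the drawings. The azide `C[N:9]=[N+:8]=[N-:5]` carries a methyl group on N9, with N8 in the middle and N5 at the free end. The alkene `[CH2:1]=[C:6](OC(C)=O)C(=O)OC` has a bare methylene at C1, while C6 bears both a methyl ester group and an acetoxy group. N9-C1 forms and N5-C6 forms, which gives the product `COC(=O)[C@:6]1(OC(C)=O)[CH2:1][N:9](C)[N:8]=[N:5]1`, where C6 has four non-hydrogen neighbours. The ring of the product has five members. The saddle point considered is the one in which the carbonyl group of the methyl ester lies s-cis to the reacting double bond of the alkene.

Before any number, the blind forecast. The forecaster reasoned that the azide has to bend at N8 and that the alkene has to pyramidalise. It reasoned that building a quaternary carbon at C6 and twisting the ester group out of conjugation should add to the cost beyond that of a plain alkene. For the reaction energy the forecaster argued that two pi bonds are traded for two sigma bonds, so the step should release energy. It thought that the quaternary carbon and the lost conjugation of the ester would take some of that release away.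

Convention for what follows: barriers are counted from the separated molecules; unless something else is named they are given in electronic energy, in the gas phase, at ωB97M-V/def2-TZVP//B3LYP-D3(BJ)/def2-SVP. With that fixed, the saddle point sits at a 16.3 kcal/mol barrier in electronic energy above the separated molecules at ωB97M-V/def2-TZVP//B3LYP-D3(BJ)/def2-SVP in the gas phase. On the height: the blind forecast of 21.0 kcal/mol for the barrier in electronic energy above the separated molecules at ωB97M-V/def2-TZVP//B3LYP-D3(BJ)/def2-SVP in the gas phase lies 4.7 kcal/mol over the calculated value. The two sides of the equation are linked by a -31.4 kcal/mol reaction energy in electronic energy between the separate, relaxed molecules of the two sides at ωB97M-V/def2-TZVP//B3LYP-D3(BJ)/def2-SVP in the gas phase. The blind forecast of -27.0 kcal/mol for the reaction energy in electronic energy between the separate, relaxed molecules of the two sides at ωB97M-V/def2-TZVP//B3LYP-D3(BJ)/def2-SVP in the gas phase lies 4.4 kcal/mol over the calculated value.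

Now the kind of energy, one step at a time. Adding vibrations at their lowest level, going from electronic energy to electronic energy with zero-point energy at B3LYP-D3(BJ)/def2-SVP in the gas phase raises the barrier, counted from the separated molecules, by 1.3 kcal/mol. For the thermal step, going from electronic energy to enthalpy at B3LYP-D3(BJ)/def2-SVP in the gas phase moves the barrier, counted from the separated molecules, by 0.6 kcal/mol, which counts as about the same. Next the entropy term comes in, and going from electronic energy to free energy (harmonic, 1 atm) at B3LYP-D3(BJ)/def2-SVP in the gas phase raises the barrier, counted from the separated molecules, by 14.4 kcal/mol. The number to write down for that kind is a 30.8 kcal/mol barrier in free energy (harmonic, 1 atm) above the separated molecules at ωB97M-V/def2-TZVP//B3LYP-D3(BJ)/def2-SVP in the gas phase.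

The low-mode treatment after Grimme lets the entropy of each vibration lie between that of a harmonic oscillator and that of a free rotor, closer to the rotor the softer the vibration, while zero-point energy and enthalpy stay harmonic. With it I get a 31.0 kcal/mol barrier in free energy (low modes after Grimme, 1 atm) above the separated molecules at ωB97M-V/def2-TZVP//B3LYP-D3(BJ)/def2-SVP in the gas phase. Changing the standard state as well leaves a 29.1 kcal/mol barrier in free energy (low modes after Grimme, 1 M) above the separated molecules at ωB97M-V/def2-TZVP//B3LYP-D3(BJ)/def2-SVP in the gas phase.

Last point: from where do I count? The two partners can form a complex on the way in, and from there the climb is a 21.4 kcal/mol barrier in electronic energy above the complex of the two partners at ωB97M-V/def2-TZVP//B3LYP-D3(BJ)/def2-SVP in the gas phase. In free energy the same zero yields a 24.9 kcal/mol barrier in free energy (harmonic, 1 atm) above the complex of the two partners at ωB97M-V/def2-TZVP//B3LYP-D3(BJ)/def2-SVP in the gas phase. On the geometry level itself, counted from the complex of the two partners the barrier in electronic energy at B3LYP-D3(BJ)/def2-SVP in the gas phase is 7.8 kcal/mol higher than counted from the separated molecules. One caution: in a basis of this size each partner borrows the other's basis functions once the two are close, which lowers the complex and the transition state by a few kcal/mol against the separated molecules (basis-set superposition).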